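`C[C:2](=[O:9])[O:3][CH2:8][CH2:7]c1ncco1>>C[C:2]([OH:9])=[O:3].c1coc([CH:7]=[CH2:8])n1`

`C[Si](C)(C)O[CH2:7][CH2:8][O:3][C:2](C)=[O:9]>>C[C:2]([OH:9])=[O:3].C[Si](C)(C)O[CH:7]=[CH2:8]`

The two reactions shown share their class: either one, taken from left to right as drawn, is an ester pyrolysis (syn elimination of an acid from a carboxylic or carbonic ester).

The single change between the two structures is the group on C7: an oxazol-2-yl ring in the oxazol-2-yl member, a trimethylsiloxy group in the trimethylsiloxy member. The oxazol-2-yl ring is joined to C7 through the ring carbon that stands between its nitrogen and its oxygen; the trimethylsiloxy group is joined to C7 through its oxygen, which also carries the silicon. The left-hand side of each reaction holds one molecule, an acetate ester in which O3 links the carbonyl carbon C2 to the methylene carbon C8, and C8 is bonded to C7, which carries H7 and the group. The right-hand side holds two molecules: acetic acid and an alkene that bears the group. In both members the H7-O9 bond forms, and the H7-C7 and C8-O3 bonds break. C7-C8 rises to a double bond, O3-C2 rises to a double bond, and C2-O9 drops to a single bond. On both sides the group sits directly on C7, an atom whose bonds change, and C8 is the neighbouring atom; on the right-hand side C7 is the substituted end of the double bond and C8 its methylene end.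

Both reaction energies are defined alike: the difference between the separate, relaxed molecules of the two sides, with the left-hand side subtracted; a difference of 1.0 kcal/mol or less is too close to call; above that, the lower reaction energy is the more negative or less positive one; reactants and products keep the structures optimised at B3LYP-D3(BJ)/def2-SVP, at whichever level their energy is computed; the four reaction energies are electronic energies, computed for the gas phase.

For the reaction energy at B3LYP-D3(BJ)/def2-SVP the calculation returns 17.4 kcal/mol for the oxazol-2-yl member and 15.5 kcal/mol for the trimethylsiloxy member: the trimethylsiloxy member is lower in reaction energy by 1.9 kcal/mol.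

The oxazol-2-yl member's reaction energy at ωB97M-V/def2-TZVP amounts to 16.1 kcal/mol, the trimethylsiloxy member's to 13.5 kcal/mol, so that the trimethylsiloxy member lies 2.6 kcal/mol lower.

The trimethylsiloxy member's reaction energy less the oxazol-2-yl member's equals the energy of an exchange on paper, in which the trimethylsiloxy member's reaction runs forwards and the oxazol-2-yl member's backwards.

From B3LYP-D3(BJ)/def2-SVP to ωB97M-V/def2-TZVP, -1.3 kcal/mol is the shift of the oxazol-2-yl member's reaction energy and -2.0 kcal/mol that of the trimethylsiloxy member's: the difference goes from -1.9 kcal/mol to -2.6 kcal/mol, a change of 0.7 kcal/mol.

For 153 pairs from 163 reactions of the class, by size, reaction energies shift by 1.4 kcal/mol in the median and differences change by 0.6 kcal/mol; eight in ten differences change by no more than 1.7 kcal/mol; of 86 pairs with a lower member at B3LYP-D3(BJ)/def2-SVP, that member is still the lower at ωB97M-V/def2-TZVP in 67, the other one in none, and the call is too close in 19; this pair is part of that count.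

Looking ahead to the next pair of this class, take the difference as it stands at B3LYP-D3(BJ)/def2-SVP and use that value at ωB97M-V/def2-TZVP: eight pairs out of ten stay within 1.7 kcal/mol; in 67 of the 86 ranked pairs the lower member stays the same; one reaction energy alone shifts by 1.4 kcal/mol in the median, at least double the 0.6 kcal/mol of a difference; agreement between the two settings is counted; the accuracy of either level is a separate matter.

This pair's own difference changes by 0.7 kcal/mol between the two settings, within the rule's 1.7 kcal/mol; and the trimethylsiloxy member keeps the lower reaction energy from B3LYP-D3(BJ)/def2-SVP to ωB97M-V/def2-TZVP.

How often such an estimate holds was counted on some computed cases of the class; for further cases it may hold less often.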